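Which bonds have to be made and broken, atom by atom, in `C[Si](C)(C)C[C@H:4]1O[CH2:6][CH:1]=[CH:5]1>>C[Si](C)(C)C[c:4]1o[cH:6][cH:1][cH:5]1.[H][H]`? H4-H6 is the one bond that forms, and H4-C4 and C6-H6 are the two that break.

The step drawn here, read from left to right, is a loss of dihydrogen from a five-membered ring (a 1,4-elimination across the ring).

What is the molecule on the left? It is a dihydrofuran, with a ring of five members: four carbons and one oxygen. The ring oxygen is bonded to C4 and to C6. The one carbon-carbon double bond of the ring lies between C5 and C1, with C5 joined to C4 and C1 joined to C6.

What stands on the atoms that give up hydrogen? C4 is a stereocentre with four different groups on it: H4, the ring oxygen, C5 and a trimethylsilylmethyl group, which is a methylene joined to a silicon that bears three methyl groups. C6 is a ring methylene, bearing H6 and a second hydrogen. Its other two bonds go to the ring oxygen and to C1. Next to these two carbons stand C5 and C1, each bearing one hydrogen.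

What is on the right? There are two molecules. One is dihydrogen, made of H4 and H6. The other is a furan with the same five ring atoms and with the trimethylsilylmethyl group still on C4. C4 now bears no hydrogen, and C6 bears the one hydrogen that it retains.

What happens to the bonds of the ring? C4-C5 rises to a double bond and C1-C6 rises to a double bond, while C5-C1 drops to a single bond. The ring oxygen is bonded to C4 and to C6 on both sides of the arrow, and the silicon group is drawn the same on both sides.

How far have H4-H6, H4-C4 and C6-H6 come at the saddle point of this step, and where does that stand among the steps of its class?

Energies are electronic, at B3LYP-D3(BJ)/def2-SVP in the gas phase, counted from the minimum at the reactant end of the path; how far a bond has come means the share made of its change in Wiberg bond order between the path's two ends. This step's barrier is 47.9 kcal/mol and its reaction energy +8.7 kcal/mol. The saddle point has H4-H6 at 1.06 Å (bond order 0.42), H4-C4 at 1.52 Å (bond order 0.44) and C6-H6 at 1.48 Å (bond order 0.47).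

On the mean the three forming and breaking bonds have come 47% of their way at the saddle point; the 128 steps of its class computed alike show a median of 47%, eight of ten between 45% and 55%: this step lies inside that span. Halved at the median of their reaction energies, +10.1 kcal/mol, these steps show a median of 45% at the saddle points of the less uphill half and of 48% in the other half: in this class the bonds have come less far at the saddle points of the less uphill steps; this step is of the less uphill half. Over 87 classes computed alike the classes' saddle points lie at a median of 27% in the most downhill third of the classes, by their median reaction energies (-107.9 kcal/mol to -31.5 kcal/mol), of 39% in the middle third and of 51% in the third at the uphill end (-9.5 kcal/mol to +39.7 kcal/mol); this step's class, at +10.1 kcal/mol, stands in the last third; for related steps textbooks know this direction, the more downhill the earlier the saddle point, as the Hammond postulate. In this step's class the bonds have come within 8 points of the class's median in eight of ten or more of the steps: so much to allow for on a next step of the class; less far the less uphill that next step is.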